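`CO[C:6]([O:5][C@@H:4](C1CC1)[CH:1]=[CH2:8])=[CH2:9]`

Notes to self. Both substrates have the same chain: a methylene end C9 double-bonded to C6, C6 carrying a methoxy group and O5, O5 joined to C4, and C4 joined to the vinyl unit of C1 and C8. The cyclopropyl member is `[CH2:8]=[CH:1][C@@H:4]([O:5][C:6](=[CH2:9])OC)C1CC1` and the pentafluoroethyl member is `[CH2:8]=[CH:1][C@H:4]([O:5][C:6](=[CH2:9])OC)C(F)(F)C(F)(F)F`. C9-C8 forms and O5-C4 breaks, and the reacting atoms make a ring of six atoms, a boat in both members. The one change is the group on C4, an atom that loses a bond: a cyclopropyl ring in one member, a pentafluoroethyl group in the other.

The forecaster reasoned that the carbon-oxygen bond would loosen ahead of the forming carbon-carbon bond and that C4 would take on partial positive character. The forecaster expected the cyclopropyl ring to donate toward C4 through its bent ring bonds and to conjugate with the alkene developing between C1 and C4. The forecaster expected the fluorines to pull electron density away by induction and to make the carbon-oxygen bond harder to stretch. The forecaster concluded that the cyclopropyl member would have the lower barrier. It judged that these effects at the breaking bond would decide the size of the gap.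

Barriers are counted from the reactant at its lowest located minimum; unless something else is named they are given in electronic energy, in the gas phase, at ωB97M-V/def2-TZVP//B3LYP-D3(BJ)/def2-SVP. The blind forecast that the cyclopropyl member would have the lower barrier holds: the barrier in electronic energy above the reactant at its lowest located minimum at ωB97M-V/def2-TZVP//B3LYP-D3(BJ)/def2-SVP in the gas phase for the cyclopropyl member, 24.9 kcal/mol, is lower than that for the pentafluoroethyl member, 27.4 kcal/mol. As to the size, the blind forecast of 4.0 kcal/mol for the gap by which the cyclopropyl member would lie below the other, both barriers taken in electronic energy above the reactant at its lowest located minimum at ωB97M-V/def2-TZVP//B3LYP-D3(BJ)/def2-SVP in the gas phase, came out 1.5 kcal/mol too large, which counts as a hit. Across the one change on C4, the barrier in electronic energy above the reactant at its lowest located minimum at ωB97M-V/def2-TZVP//B3LYP-D3(BJ)/def2-SVP in the gas phase of the pentafluoroethyl member lies 2.5 kcal/mol above that of the cyclopropyl member.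

Now the two transition states, bond by bond. Bond orders are Wiberg bond orders in the IAO basis and charges are IAO charges, at B3LYP-D3(BJ)/def2-SVP. The group stands on C4. The bond to ask about then is O5-C4. The two members are about the same in the share of its change in bond order that O5-C4 has made and the charge on C8, all at the transition state. Then the forming bond, C9-C8. Here the share of its change in bond order that C9-C8 has made at the transition state of the cyclopropyl member, 18%, is smaller than that at the transition state of the pentafluoroethyl member, 25%. O5-C4 is further along than C9-C8 at the transition state of the cyclopropyl member, and at the transition state of the pentafluoroethyl member, O5-C4 is further along than C9-C8. The transition state is early in both members.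

Charges next. On C4 itself, the charge on C4 at the transition state of the cyclopropyl member, 0.04 e, is more positive than that at the transition state of the pentafluoroethyl member, -0.02 e. At the methylene end, the charge on C9 at the transition state of the cyclopropyl member, -0.39 e, is more negative than that at the transition state of the pentafluoroethyl member, -0.36 e.

On the product side, C6-O5 rises to a double bond, C4-C1 rises to a double bond, C6-C9 and C1-C8 drop to single bonds, and the varied group stays on C4. For the end of the step, the reaction energy in electronic energy between the separate, relaxed molecules of the two sides at ωB97M-V/def2-TZVP//B3LYP-D3(BJ)/def2-SVP in the gas phase for the pentafluoroethyl member, -39.7 kcal/mol, is lower than that for the cyclopropyl member, -36.8 kcal/mol. As a last check on the barriers, the barrier in electronic energy above the reactant at its lowest located minimum at B3LYP-D3(BJ)/def2-SVP in the gas phase for the cyclopropyl member, 19.6 kcal/mol, and that for the pentafluoroethyl member, 20.5 kcal/mol, are about the same.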